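`CC(C)(C)[S@@:5](=[O:4])[S:9][CH2:7]C1OCCO1`

Which molecules stand on the two sides of this step, and which bonds between its named atoms are new or gone?

The ring of five reacting atoms runs through H7, C7, S9, S5 and O4 in `CC(C)(C)[S@@:5](=[O:4])[S:9][CH2:7]C1OCCO1>>CC(C)(C)[S:5][OH:4].C1COC([CH:7]=[S:9])O1`. As drawn, from left to right, this step is a syn elimination of a thiosulfinate over five centres, giving a thiocarbonyl compound and a sulfenic acid.

The left side holds one molecule, the thiosulfinate `CC(C)(C)[S@@:5](=[O:4])[S:9][CH2:7]C1OCCO1`. Its sulfinyl sulfur S5 bears a tert-butyl group and the sulfinyl oxygen O4, and carries the stereo mark of the drawing. S9 links S5 to C7, a methylene carbon, and H7 is one of the two hydrogens on C7. The other substituent on C7 is a dioxolane ring, attached through the ring carbon that stands between the two ring oxygens.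

The right side holds two molecules. The sulfenic acid `CC(C)(C)[S:5][OH:4]` has O4 as its hydroxyl oxygen, with H7 on it, and S5 appears there with no stereo mark. The thiocarbonyl compound `[S:9]=[CH:7]C1OCCO1` is a thioaldehyde, with C7 as its thiocarbonyl carbon and S9 as its thiocarbonyl sulfur.

The one new bond is H7-O4. Two bonds break: H7-C7 and S9-S5. C7-S9 rises to a double bond, and S5-O4 drops to a single bond. Every species is drawn uncharged.

The class is one in which one molecule becomes two; each reaction energy is the difference between the separate, relaxed molecules of the two sides: what the product side has, less what the reactant side has; a single level serves throughout, B3LYP-D3(BJ)/def2-SVP in the gas phase, for geometries and harmonic frequencies too; free energies are for ideal gases at 298.15 K, each species at 1 atm; the entropy term of a correction is minus that temperature times the change of entropy, so a loss of entropy gives it a plus sign. The correction of this step is -16.2 kcal/mol: its reaction energy is 25.1 kcal/mol in electronic energy and 8.9 kcal/mol in free energy. One molecule ends as two, so vibration has turned into free motion: the entropy term alone comes to -14.2 kcal/mol; beside the entropy term stands -2.0 kcal/mol of zero-point energy and thermal enthalpy. Taking every class together, over 8,900 computed steps in which one molecule becomes two, none larger than 27 non-hydrogen atoms, the median of the corrections is -15.2 kcal/mol and four in five fall between -17.1 kcal/mol and -13.4 kcal/mol; for a step whose class is not counted, that gives the rule by the count of molecules: electronic reaction energy less 15.2 kcal/mol, margin 1.9 kcal/mol. The margin is too narrow for some kinds of splitting, though, which take off about 18 kcal/mol. In this class by itself 96 steps are counted: a median correction of -14.2 kcal/mol, with four in five from -15.5 kcal/mol to -13.5 kcal/mol; this step lies under that range. To estimate the reaction energy in free energy of a further step of this class, take 14.2 kcal/mol off its electronic reaction energy and allow a margin of 1.3 kcal/mol (how far that range reaches from its median: at least four in five of the counted steps stay within that margin); it is the correction's spread that the margin measures: how accurate the reaction energy is at this level is another matter. On this step, by the count of molecules alone, 25.1 kcal/mol less 15.2 kcal/mol gives 9.9 kcal/mol, which lies 1.0 kcal/mol from the computed 8.9 kcal/mol: inside the count's margin of 1.9 kcal/mol. By the class's median, 25.1 kcal/mol less 14.2 kcal/mol, the estimate for this step is 10.9 kcal/mol: a gap of 2.0 kcal/mol to the computed 8.9 kcal/mol, outside the class's margin of 1.3 kcal/mol; the nearer estimate is the one by the count of molecules.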